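I start with what is drawn. One partner is `[CH:8]#[N+:6][NH-:1]`, three heavy atoms in a row: C8 with one hydrogen, N6 with the formal positive charge, N1 with one hydrogen and the formal negative charge. The other partner is `[CH:4]#[C:9]COC`, an alkyne. C4 is its free end and carries a hydrogen. C9 carries the methoxymethyl group. I pair the ends. C8-C4 forms. N1-C9 forms. That puts the reacting atoms in a ring of five, and the product is `COCc1ccn[nH]1`, where the carbon bearing the ether arm is bonded to the nitrogen that keeps its hydrogen.

How high is the climb? The forecaster reasoned that the three-atom partner is very reactive and would need only slight bending to reach the saddle point. It thought the methoxymethyl group should hardly disturb the alkyne. The forecaster concluded that the barrier should lie at the bottom of the range usual for such ring closures. For the reaction energy, the forecaster argued that two pi bonds would be traded for two sigma bonds. It reasoned that a high-energy partner would be used up and that the new ring would be specially stabilised, so a strongly negative reaction energy was expected.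

Now I need a convention: barriers are counted from the separated molecules; unless something else is named they are given in electronic energy, in the gas phase, at ωB97M-V/def2-TZVP//B3LYP-D3(BJ)/def2-SVP. With that fixed, the saddle point stands as a 7.5 kcal/mol barrier in electronic energy above the separated molecules at ωB97M-V/def2-TZVP//B3LYP-D3(BJ)/def2-SVP in the gas phase. On the height of the climb, the blind forecast of 9.0 kcal/mol for the barrier in electronic energy above the separated molecules at ωB97M-V/def2-TZVP//B3LYP-D3(BJ)/def2-SVP in the gas phase lies 1.5 kcal/mol over the calculated value and counts as a hit.

Next I ask about the zero. The two partners can meet in a complex, and from there I find a 10.4 kcal/mol barrier in electronic energy above the complex of the two partners at ωB97M-V/def2-TZVP//B3LYP-D3(BJ)/def2-SVP in the gas phase. At the level of the geometries, counted from the complex of the two partners the barrier in electronic energy at B3LYP-D3(BJ)/def2-SVP in the gas phase is 3.9 kcal/mol higher than counted from the separated molecules. The depth of the complex is no sharp number here: in a double-zeta basis close partners borrow each other's basis functions, and that lowers both the complex and the transition state by a few kcal/mol against the separated molecules.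

Then the level itself. Keeping the structures of the saddle point and of the minima on both sides as B3LYP-D3(BJ)/def2-SVP gave them, the barrier in electronic energy above the separated molecules in the gas phase is 4.4 kcal/mol at B3LYP-D3(BJ)/def2-SVP, 7.0 kcal/mol at M06-2X/6-311+G(d,p), 5.5 kcal/mol at PBE0-D3(BJ)/def2-TZVP, 9.2 kcal/mol at ωB97X-D/def2-TZVP and 7.5 kcal/mol at ωB97M-V/def2-TZVP. I take the shifts one at a time. For the hybrid with the triple-zeta basis, going from B3LYP-D3(BJ)/def2-SVP to PBE0-D3(BJ)/def2-TZVP//B3LYP-D3(BJ)/def2-SVP, in electronic energy in the gas phase, raises the barrier, counted from the separated molecules, by 1.1 kcal/mol. Next, going from B3LYP-D3(BJ)/def2-SVP to M06-2X/6-311+G(d,p)//B3LYP-D3(BJ)/def2-SVP, in electronic energy in the gas phase, raises the barrier, counted from the separated molecules, by 2.7 kcal/mol. And finally going from B3LYP-D3(BJ)/def2-SVP to ωB97X-D/def2-TZVP//B3LYP-D3(BJ)/def2-SVP, in electronic energy in the gas phase, raises the barrier, counted from the separated molecules, by 4.8 kcal/mol.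

What remains is the other side of the saddle point, where the calculation finds a -113.6 kcal/mol reaction energy in electronic energy between the separate, relaxed molecules of the two sides at ωB97M-V/def2-TZVP//B3LYP-D3(BJ)/def2-SVP in the gas phase. The blind forecast of -82.0 kcal/mol for the reaction energy in electronic energy between the separate, relaxed molecules of the two sides at ωB97M-V/def2-TZVP//B3LYP-D3(BJ)/def2-SVP in the gas phase lies 31.6 kcal/mol over the calculated value.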